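Start with the frontier orbitals of the two molecules in this reaction: `C[Si](C)(C)C[C:8]#[N+:2][CH2-:7].[CH2:5]=[O:1]>>C[Si](C)(C)C[C:8]1=[N:2][CH2:7][O:1][CH2:5]1`. Of the two, partner A is `[CH2-:7][N+:2]#[C:8]C[Si](C)(C)C`, which bears N2, C7 and C8, and partner B is `[CH2:5]=[O:1]`, which bears O1 and C5. For partner A the calculation has the HOMO of partner A at -5.2 eV at B3LYP-D3(BJ)/def2-SVP and the LUMO of partner A at 0.0 eV at B3LYP-D3(BJ)/def2-SVP. Partner B brings the HOMO of partner B at -7.4 eV at B3LYP-D3(BJ)/def2-SVP and the LUMO of partner B at -1.3 eV at B3LYP-D3(BJ)/def2-SVP. Pair each filled orbital with the empty one across the way: the gap from the HOMO of partner B to the LUMO of partner A at B3LYP-D3(BJ)/def2-SVP, 7.4 eV, is larger than the gap from the HOMO of partner A to the LUMO of partner B at B3LYP-D3(BJ)/def2-SVP, 3.9 eV. That leaves a practical question for later: which partner gives electrons once the two meet?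

Now look at what the drawing asks for. As drawn, from left to right, this step is a 1,3-dipolar cycloaddition of a nitrile ylide to a carbonyl group. In partner A, C8 carries a methylene group that holds the trimethylsilyl group, N2 in the middle has a formal positive charge, and C7 is a bare methylene end with a formal negative charge. Partner B has only two hydrogens on C5. Two bonds form, C8-C5 and C7-O1, so a ring closes. C5-O1 drops to a single bond, and C8-N2 drops from a triple to a double bond. The product holds a ring of five atoms.

How long are the two new bonds at the saddle point, and how far has each come? The optimised structure, with a single imaginary frequency of 161i cm-1, has C8-C5 at 2.14 Å and C7-O1 at 2.61 Å at the transition state. In the finished ring they stand at a C8-C5 distance of 1.52 Å at the product end of the path and a C7-O1 distance of 1.43 Å. To put a figure on progress, bond orders are Wiberg bond orders in the IAO basis and charges are IAO charges, at B3LYP-D3(BJ)/def2-SVP. C8-C5 has made 26% of its change in bond order at the transition state, and C7-O1 has made 11% of its change in bond order. What about the bonds that lose order? The calculation shows a C5-O1 bond order of 1.68 and a C7-N2 bond order of 1.59. C7-N2 is drawn as a single bond on both sides, but in the ylide it has partial double-bond character, which it loses as the ring closes. Where does this place the saddle point on the path? The saddle point is early. Back to the electrons, then: which way has charge gone by this point? Partner A has given up 0.27 e of charge at the transition state.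

Next come the energies, and here the level is ωB97M-V/def2-TZVP//B3LYP-D3(BJ)/def2-SVP in the gas phase, energies are told in electronic energy and a barrier is measured from the separated molecules, save where something else is named. What does it cost to bend each partner into shape? The electronic distortion energy of partner B at B3LYP-D3(BJ)/def2-SVP in the gas phase, 4.1 kcal/mol, is smaller than that of partner A, 6.6 kcal/mol. Against that bill stands an electronic interaction energy of -16.8 kcal/mol between the two distorted partners at the transition state at B3LYP-D3(BJ)/def2-SVP in the gas phase.

How high is the barrier? The calculation gives a barrier of -3.7 kcal/mol above the separated molecules, in electronic energy at ωB97M-V/def2-TZVP//B3LYP-D3(BJ)/def2-SVP in the gas phase. Beside it stands a barrier of 1.9 kcal/mol above the complex of the two partners, in electronic energy at ωB97M-V/def2-TZVP//B3LYP-D3(BJ)/def2-SVP in the gas phase. Counted from the separated molecules this barrier is negative: the two first bind to a complex 5.6 kcal/mol below them, and the saddle point still lies below where they started.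

Where does the step end? It closes the ring with a reaction energy that comes to -67.2 kcal/mol between the separate, relaxed molecules of the two sides, in electronic energy at ωB97M-V/def2-TZVP//B3LYP-D3(BJ)/def2-SVP in the gas phase.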